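The forecaster thought first of a shift of the imidoyl group from carbon to oxygen. The drawn structures say as much. In the starting amide `C/N=[C:6](/C)[CH2:7][C:1](N)=[O:3]` the imine carbon C6 is joined to the methylene carbon C7, which in turn is joined to the amide carbon C1, and C1 carries the oxygen O3 and an amino group. In the product `[CH2:7]=[C:1](N)[O:3]/[C:6](C)=N\C` the same C6 sits on O3. Written with labels, the step is `C/N=[C:6](/C)[CH2:7][C:1](N)=[O:3]>>C/N=[C:6](/C)[O:3][C:1](N)=[CH2:7]`. C6-O3 forms and C6-C7 breaks. C1-C7 rises to a double bond, and C1-O3 drops to a single bond. The reacting atoms C6, C7, C1 and O3 make a ring of four atoms at the transition state.

From this ring the forecaster reasoned toward the barrier. It reasoned that a passage of a trigonal carbon through four centres should lack any stabilizing cyclic electron flow, and that the migrating carbon would be poorly bonded on its way. The forecaster thought that the imine nitrogen on C6 could take up some charge as the carbon-carbon bond stretches. It reasoned also that the amino group on C1 would push electron density toward O3 and so should help the oxygen to attack. The forecaster held that neither effect would remove the penalty of the four-centre passage, and it expected a barrier of the kind found for thermal rearrangements through four centres.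

On the look of the transition state, the forecaster reasoned that the trade of a carbon-carbon single bond and an amide carbonyl for a carbon-oxygen single bond and a carbon-carbon double bond should cost some energy. It therefore expected a central transition state. Both partial bonds were expected to be long and alike, with the breaking bond guessed to be the longer of the two.

The calculation locates a saddle point with a single imaginary frequency of 623i cm-1. In that mode C6-O3 makes up 54% of the stretching of the two forming and breaking bonds in the imaginary mode, and C6-C7 makes up 46% of the stretching of the two forming and breaking bonds in the imaginary mode. The geometry gives 1.88 Å for C6-O3 and 2.26 Å for C6-C7 at the transition state. For reference, the calculation gives a C6-C7 distance of 1.53 Å at the reactant end of the path and a C6-O3 distance of 1.40 Å at the product end of the path.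

How far has each bond changed at this point? A convention is needed here: the bond orders are of Wiberg's kind, in the IAO basis and the charges are IAO charges, at B3LYP-D3(BJ)/def2-SVP. The calculation then gives a C6-O3 bond order of 0.38 at the transition state and a C6-C7 bond order of 0.31. Expressed as progress, C6-O3 has covered 40% of the way to its product bond order, while C6-C7 has covered 68% of the way to its product bond order. The two bonds of the amide frame show a C1-C7 bond order of 1.27 and a C1-O3 bond order of 1.32. As for the average, on average the two forming and breaking bonds stand at 54% of their change in bond order, and the calculation assigns a synchronicity of 0.75 at the transition state. As to the course of the whole change, along the path the bonds change in one stage.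

The charges speak to the forecaster's thoughts on where charge goes. For the migrating carbon the calculation gives 0.19 e on C6 at the reactant end of the path and 0.32 e on C6 at the transition state. For the methylene carbon it gives -0.33 e on C7 at the reactant end of the path and -0.54 e on C7 at the transition state. The oxygen carries -0.49 e on O3 at the reactant end of the path and -0.49 e on O3 at the transition state.

The energies need their convention too: the level is M06-2X/def2-TZVP//B3LYP-D3(BJ)/def2-SVP in the gas phase and the energies are given in electronic energy, unless something else is named; a barrier is counted from the minimum at the reactant end of the path. The calculation gives a barrier of 65.6 kcal/mol in electronic energy above the minimum at the reactant end of the path at M06-2X/def2-TZVP//B3LYP-D3(BJ)/def2-SVP in the gas phase. For the step as a whole it gives a reaction energy of 21.8 kcal/mol in electronic energy between the minima at the two ends of the path at M06-2X/def2-TZVP//B3LYP-D3(BJ)/def2-SVP in the gas phase.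

The verdicts can now be taken item by item. On the height of the climb, the blind forecast of 55.0 kcal/mol for the barrier in electronic energy above the minimum at the reactant end of the path at M06-2X/def2-TZVP//B3LYP-D3(BJ)/def2-SVP in the gas phase came out 10.6 kcal/mol too low. On the place of the saddle point along the path, the blind forecast that the transition state would be central holds: the transition state is central. On the bond to oxygen, the blind forecast of 1.95 Å for C6-O3 at the transition state came out 0.07 Å too long, which counts as a hit. On the bond to the methylene carbon, the forecast of 2.05 Å for C6-C7 came out 0.21 Å too short.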